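What can be read off the drawing before any number is trusted? The nitrone `C=[N+]([O-])C1CC1` meets the alkyne `CC#Cc1c(F)c(F)c(F)c(F)c1F` in `C1CC1[N+:2](=[CH2:8])[O-:7].C[C:9]#[C:3]c1c(F)c(F)c(F)c(F)c1F>>C[C:9]1=[C:3](c2c(F)c(F)c(F)c(F)c2F)[CH2:8][N:2](C2CC2)[O:7]1`. N2 carries a cyclopropyl group, C8 carries two hydrogens, and C9 carries a methyl group. C3 carries the group that varies: pentafluorophenyl here, and cyclobutyl in the partner `C[C:9]#[C:3]C1CCC1`. Two bonds form, C8-C3 and O7-C9, so the varied group sits directly on an atom of a forming bond. C8-N2 drops to a single bond, C3-C9 drops from a triple to a double bond, and the product is a five-membered ring, `CC1=C(c2c(F)c(F)c(F)c(F)c2F)CN(C2CC2)O1` for the pentafluorophenyl member.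

What should one expect from that swap before any energy is seen? The forecaster reasoned that the filled orbital of the nitrone would dominate the interaction with the alkyne. It thought that the cyclobutyl group would do nothing for the acceptor level of the alkyne. The forecaster expected the pentafluorophenyl group to draw density out of the triple bond and to spread arriving charge over its ring. It reasoned that this ring would also bind the nitrone more strongly in the complex, which would take back part of the gain. The forecaster concluded that the pentafluorophenyl member would have the lower barrier, and it guessed a figure for the gap.

What follows is electronic energy at ωB97M-V/def2-TZVP on geometries from B3LYP-D3(BJ)/def2-SVP in the gas phase, with each barrier counted from the complex of the two partners, wherever nothing else is named. The blind forecast that the pentafluorophenyl member would have the lower barrier holds: the barrier in electronic energy above the complex of the two partners at ωB97M-V/def2-TZVP//B3LYP-D3(BJ)/def2-SVP in the gas phase for the pentafluorophenyl member, 18.4 kcal/mol, is lower than that for the cyclobutyl member, 20.0 kcal/mol. On the size of the gap, the blind forecast of 2.5 kcal/mol for the gap by which the pentafluorophenyl member would lie below the other, both barriers taken in electronic energy above the complex of the two partners at ωB97M-V/def2-TZVP//B3LYP-D3(BJ)/def2-SVP in the gas phase, came out 0.9 kcal/mol too large, which counts as a hit.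

Where does the cyclobutyl member stand against the other? The barrier in electronic energy above the complex of the two partners at ωB97M-V/def2-TZVP//B3LYP-D3(BJ)/def2-SVP in the gas phase of the cyclobutyl member lies 1.6 kcal/mol above that of the pentafluorophenyl member. And what do the barriers look like at the level that supplied the geometries? The pentafluorophenyl member there has a barrier of 16.1 kcal/mol in electronic energy above the complex of the two partners at B3LYP-D3(BJ)/def2-SVP in the gas phase for the pentafluorophenyl member. The cyclobutyl member has a barrier of 17.2 kcal/mol in electronic energy above the complex of the two partners at B3LYP-D3(BJ)/def2-SVP in the gas phase for the cyclobutyl member.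

An energy says nothing about the saddle points themselves, and these have to be looked at next. Bond orders are Wiberg bond orders in the IAO basis and charges are IAO charges, at B3LYP-D3(BJ)/def2-SVP. The varied group stands on C3. The bond to ask about now is C8-C3. C8-C3 at the transition state of the cyclobutyl member, 2.13 Å, is shorter than that bond at the transition state of the pentafluorophenyl member, 2.22 Å. What of O7-C9, on the methyl-bearing carbon? O7-C9 at the transition state of the pentafluorophenyl member, 2.07 Å, is shorter than that bond at the transition state of the cyclobutyl member, 2.17 Å. How evenly do the two bonds form in the fluorinated case? C8-C3 and O7-C9 are about equally far along at the transition state of the pentafluorophenyl member. And where on the path do the saddle points lie? The transition state is early in both members.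

What charges sit on the two alkyne carbons? The charge on C3 at the transition state of the cyclobutyl member, -0.11 e, is more positive than that at the transition state of the pentafluorophenyl member, -0.14 e, and the charge on C9 at the transition state of the cyclobutyl member, 0.01 e, is more negative than that at the transition state of the pentafluorophenyl member, 0.07 e. On the nitrone atoms that receive the new bonds, the two members are about the same in the charge on C8 and the charge on O7, all at the transition state.

Where does the step end? The reaction energy in electronic energy between the minima at the two ends of the path at ωB97M-V/def2-TZVP//B3LYP-D3(BJ)/def2-SVP in the gas phase for the pentafluorophenyl member, -42.9 kcal/mol, is lower than that for the cyclobutyl member, -41.4 kcal/mol.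

Which of the distances at the transition state goes along with the barrier in this pair?

In this pair the lower barrier in electronic energy above the complex of the two partners at ωB97M-V/def2-TZVP//B3LYP-D3(BJ)/def2-SVP in the gas phase goes with the shorter O7-C9 distance at the transition state.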